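Notes to self, so that I can redo this one from the drawing alone.

Start with the groups around the reacting atoms: `[CH:4]#[N+:3][CH2-:6].C/[CH:5]=[CH:2]\[N+](=O)[O-]>>C[C@H:5]1[CH:4]=[N:3][CH2:6][C@H:2]1[N+](=O)[O-]`. The first partner is a chain of three atoms, C4, N3 and C6. C4 is a terminal carbon with one hydrogen and a triple bond to N3. N3 carries the formal plus charge and has no hydrogen. C6 is a methylene end with the formal minus charge. Only hydrogens sit on C4 and C6. In the second partner, a double bond joins C5 and C2. C5 bears a methyl group and one hydrogen, C2 bears the nitro group and one hydrogen, and as drawn the methyl and nitro groups stand cis across that double bond.

As drawn, from left to right, this step is a 1,3-dipolar cycloaddition of a nitrile ylide to an alkene.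

Going by the labels, C4 pairs with C5 and C6 pairs with C2. Two bonds form, C4-C5 and C6-C2, and C5-C2 drops to a single bond. The drawn product holds a five-membered ring. N3 carries no formal charge there, C4 has a double bond to N3, and the methyl group on C5 and the nitro group on C2 sit on neighbouring ring atoms.

Now for the path. For the numbers, here the level is B3LYP-D3(BJ)/def2-SVP in the gas phase, energies are told in electronic energy and a barrier is measured from the complex of the two partners, save where something else is named. Also, by bond order is meant the Wiberg bond order in the IAO basis, by charge the IAO charge.

The atoms to watch are C4 and C5, and C6 and C2. 25% of the way along the stretch of the path in which the bonds change, the electronic energy at B3LYP-D3(BJ)/def2-SVP in the gas phase lies 4.7 kcal/mol above the complex of the two partners; C4-C5 measures 2.29 Å (bond order 0.27), C6-C2 measures 2.72 Å (0.13).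

Where does the transition state lie? The transition state lies at 27% of the stretch of the path in which the bonds change.

Is it early or late? Early or late is judged here by the bond orders: on average the two forming bonds have come 21% of their way at the transition state (early under 40%, late over 60%), which makes it early; the place on the way, in per cent of the stretch, is a second measure.

How high does it stand? In the calculation the climb to it comes out as a barrier that comes to 4.7 kcal/mol in electronic energy above the complex of the two partners at B3LYP-D3(BJ)/def2-SVP in the gas phase. Beside it stands a barrier that comes to 6.4 kcal/mol in electronic energy above the complex of the two partners at ωB97M-V/def2-TZVP//B3LYP-D3(BJ)/def2-SVP in the gas phase.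

And the two new bonds: do they change together or one after the other? Along the path C4-C5 changes before C6-C2. In numbers, C4-C5 is half changed at 41% of the stretch of the path in which the bonds change, and C6-C2 is half changed at 59% of that stretch. Along the path the bonds change in one stage.

Now the same two distances again, C4-C5 and C6-C2, on the way down. 76% of the way along the stretch of the path in which the bonds change, the electronic energy at B3LYP-D3(BJ)/def2-SVP in the gas phase lies 29.8 kcal/mol below the complex of the two partners; C4-C5 measures 1.59 Å (bond order 0.93), C6-C2 measures 2.15 Å (0.67).

From the point at 76% of that stretch the energy has 34.9 kcal/mol yet to fall to the minimum at the product end of the path. The calculation gives a reaction energy that comes to -64.7 kcal/mol in electronic energy between the minima at the two ends of the path at B3LYP-D3(BJ)/def2-SVP in the gas phase. For steps of this kind the more reliable ωB97M-V/def2-TZVP puts the reaction energy about 8 kcal/mol lower than B3LYP-D3(BJ)/def2-SVP does, which would make it about -73 kcal/mol for this step.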